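`COC(OC)/[CH:1]=[CH:5]/[CH2:2][SiH:9](C)C>>COC(OC)[C@H:1]([CH:5]=[CH2:2])[SiH:9](C)C` and `CC(C)C/[CH:1]=[CH:5]/[CH2:2][SiH:9](C)C>>CC(C)C[C@H:1]([CH:5]=[CH2:2])[SiH:9](C)C`. The two reactions shown share their class: either one, taken from left to right as drawn, is a 1,3-silyl shift of an allylsilane.

The single change between the two structures is the group on C1: the dimethoxymethyl member carries a carbon with two methoxy groups there, and the isobutyl member carries a methylene joined to a carbon with two methyl groups. On the left-hand side of each reaction stands an allylsilane: Si9 is bonded to the methylene carbon C2, C2 is bonded to C5, and C5 is double-bonded to C1. On the right-hand side stands an isomer in which Si9 is bonded to C1, while C5 and C2 make up a vinyl group with C2 as its methylene end. In both members the right-hand side has the new bond Si9-C1, and Si9-C2 is lost. C2-C5 rises to a double bond, and C5-C1 drops to a single bond. The changed group stands directly on C1, an atom whose bonds change, on both sides of each reaction. On the left-hand side, C5 lies between C1 and the silicon-bearing carbon C2; on the right-hand side, the group shares C1 with Si9.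

What is compared throughout is the electronic reaction energy at B3LYP-D3(BJ)/def2-SVP; lower means more negative or less positive, and a lower member is named only where the two differ by more than 1.0 kcal/mol; the same structures, those optimised in the gas phase, are used in both media; one definition serves both members: right-hand side less left-hand side, taken between the reactant and the product, each at its lowest located minimum. Taken in the gas phase, the reaction energy is -0.3 kcal/mol in the dimethoxymethyl member's case and 3.2 kcal/mol in the isobutyl member's: a difference of 3.5 kcal/mol, and the dimethoxymethyl member lies lower. In a conductor-like polarizable continuum model of acetonitrile, -0.6 kcal/mol is computed as the reaction energy of the dimethoxymethyl member, 3.2 kcal/mol as that of the isobutyl member: a difference of 3.8 kcal/mol, and the dimethoxymethyl member lies lower. The isobutyl member's reaction energy less the dimethoxymethyl member's equals the energy of an exchange on paper, in which the isobutyl member's reaction runs forwards and the dimethoxymethyl member's backwards. The shifts from the gas phase to the conductor-like model of acetonitrile are -0.3 kcal/mol (the dimethoxymethyl member) and 0.0 kcal/mol (the isobutyl member); the difference was +3.5 kcal/mol and becomes +3.8 kcal/mol: a change of 0.3 kcal/mol. For 241 pairs from 183 reactions of the class, this change of medium shifts a reaction energy by 0.1 kcal/mol and the difference within a pair by 0.2 kcal/mol, median sizes; in eight pairs out of ten the difference changes by at most 0.5 kcal/mol; a lower member can be named in the gas phase in 133 pairs: in the conductor-like model of acetonitrile the same member is lower in 122, the other in none, and the call is too close in 11; this pair was itself counted. If the pair is a new one of this class, the difference in the gas phase is kept as the estimate in the conductor-like model of acetonitrile, with 0.5 kcal/mol either way covering eight cases out of ten; of the 133 ranked pairs the ranking survives in 122; for a single reaction energy the median shift, 0.1 kcal/mol, is not above the 0.2 kcal/mol by which a difference changes; the counts compare one setting with the other and give no verdict on the continuum model. In this pair the difference changes by 0.3 kcal/mol, within the rule's 0.5 kcal/mol; in the gas phase as in the conductor-like model of acetonitrile, the lower reaction energy belongs to the dimethoxymethyl member.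

How often such an estimate holds was counted on some computed cases of the class; for further cases it may hold less often.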